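`Br[C:3]#[N+:9][O-:6].COC[C:8](C(=O)OC)=[CH2:5]`

Five atoms make up the ring in which everything happens: C3, N9 and O6 from the bromonitrile oxide `Br[C:3]#[N+:9][O-:6]`, and C5 and C8 from the alkene `COC[C:8](C(=O)OC)=[CH2:5]`. In the first partner C3 carries the bromine and is triply bonded to N9, which bears the formal positive charge; O6 on the other side of N9 bears the negative one. In the second partner C5 is the plain methylene end of the double bond, while C8 carries both the methyl ester group and the methoxymethyl group.

The product is `COC[C@@:8]1(C(=O)OC)[O:6][N:9]=[C:3](Br)[CH2:5]1`, a five-membered ring with one oxygen and one nitrogen next to each other. Reading the two drawings side by side gives the bookkeeping. C3-C5 forms, and O6-C8 forms, so the carbon end of the dipole goes to the methylene carbon and the oxygen end goes to the carbon with the two substituents. The triple bond C3-N9 drops to a double bond, and the alkene bond C5-C8 drops to a single bond. C8 ends up as a carbon with four different neighbours, bonded to O6, to C5, to the ester carbon and to the methoxymethyl carbon.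

That leaves the questions a drawing cannot answer. How high is the climb? Where along the bond changes does the top of the climb lie? And where does each of the two new bonds reach the midpoint of its change?

Two conventions are needed for reading what comes next. For all energies, the level is B3LYP-D3(BJ)/def2-SVP in the gas phase and the energies are given in electronic energy, unless something else is named; a barrier is counted from the complex of the two partners. For the bonds, bond orders are Wiberg bond orders in the IAO basis.

Start at the reactant end of the path and look at the two gaps that have to close, carbon to carbon and oxygen to carbon. 1% into the stretch of the path in which the bonds change, the electronic energy at B3LYP-D3(BJ)/def2-SVP in the gas phase stands at 7.2 kcal/mol above the complex of the two partners; C3-C5 is 2.60 Å long (bond order 0.06), O6-C8 is 2.67 Å long (0.04).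

Next, the position of the saddle point: the transition state lies at 25% of the stretch of the path in which the bonds change. The optimised structure there has the five reacting atoms in a ring, with the ester carbonyl group s-cis to the C5-C8 double bond, and judged by how far the bond changes have come, the transition state is early. The climb to it comes out as a 10.3 kcal/mol barrier in electronic energy above the complex of the two partners at B3LYP-D3(BJ)/def2-SVP in the gas phase. A single-point energy on the same geometry gives a 13.0 kcal/mol barrier in electronic energy above the complex of the two partners at ωB97M-V/def2-TZVP//B3LYP-D3(BJ)/def2-SVP in the gas phase.

Now the two new bonds, each taken by its own midpoint. C3-C5 reaches half of its change at 41% of the stretch of the path in which the bonds change. O6-C8 reaches half of its change at 58% of that stretch. As for the overall form of the journey, the path runs in one stage.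

Finally, move toward the product end and look again at the same two contacts, now inside what is becoming the heterocycle. 76% into the stretch of the path in which the bonds change, the electronic energy at B3LYP-D3(BJ)/def2-SVP in the gas phase stands at 17.6 kcal/mol below the complex of the two partners; C3-C5 is 1.59 Å long (bond order 0.93), O6-C8 is 1.97 Å long (0.60).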